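`[Rh+:4]<-1<-2<-3<-4([N:3](OC)C(=O)c5n(Cc6ccc(c(Cl)c6)Cl)c6c(scn6)[cH:6]5)([O:1]C(=[O:2])C)<-[c]5(C)[c]1([c-]2([c]4([c]35C)C)C)C>>[Rh+:4]1<-2<-3<-4<-5(<-[O:1]=C(C)[OH:2])([N:3](OC)C(=O)c6n(Cc7ccc(c(c7)Cl)Cl)c7c(scn7)[c:6]61)<-[c]1([c]5([c]4([c-]2(C)[c]31C)C)C)C` You asked what happens at this metal, and the walk begins at the dichlorophenyl end. A methylene joins that ring to the nitrogen of a five-membered ring, which shares an edge with a thiazole. C6 belongs to this five-membered ring and carries H6. The ring carbon beside C6 carries a carbonyl, and the carbonyl leads to N3, which bears a methoxy group and sits on Rh4.

Both energies and geometries were obtained with the neural network potential OrbMol v2. What else sits on the metal? The ligands of Rh4 at the start include pentamethylcyclopentadienyl and acetate. The acetate holds Rh4 through O1, and O2 is its carbonyl oxygen. The drawing shows a metalation of an aromatic carbon by rhodium, with the proton passed to a bound carboxylate. Which atoms move? As drawn, Rh4-C6 and H6-O2 form, and C6-H6 breaks. Is the complex charged? The charges drawn on the metal and on its ring cancel, and the complex is neutral. This is one step of the cycle, from a complex taken as formed. Does C6 already touch the metal? Though it is not drawn, at the start C6 is in contact with Rh4.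

Now the shape, starting at the metal. Rh4-C6 moves from 2.42 Å through 2.18 Å at the saddle to 2.06 Å. Rh4-O1 moves from 2.09 Å through 2.13 Å in the transition structure to 2.19 Å. Next, follow H6 on its way from C6 to O2. C6-H6 is 1.08 Å in the reactant form and 1.36 Å at the saddle point. H6-O2 is 1.26 Å in the transition structure and 0.99 Å in the product form. At the saddle point the angle C6-H6-O2 comes to 175°. Last comes the frame around Rh4. At the transition state the angle O1-Rh4-C6 comes to 97°. At the saddle point the angle N3-Rh4-C6 is 77°, in the product form 77°.

OrbMol v2 approximates ωB97M-V/def2-TZVPD; a small network trained at this level on like steps corrected its electronic energies. Where does the count begin? The barrier counts from the form with a free carboxylate arm, not from the chelate. Numbers mean gas-phase electronic energy, counted from the first minimum. The step costs a 13.0 kcal/mol barrier. The barrier is that of a single initial conformer. The end lies 6.7 kcal/mol above the start, and that leaves 6.3 kcal/mol for the reverse step. One caution for the reading of these energies remains. Zero-point energy is not part of the electronic energies, and a hydrogen moves in this step.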